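`C[O:7][CH:5](C)[O:3][CH:4](C)C`

The ring in which the bonds change has four atoms at the saddle point, C4, O3, C5 and O7, and the step that holds it is drawn as `C[O:7][CH:5](C)[O:3][CH:4](C)C>>C[CH:5]=[O:3].C[O:7][CH:4](C)C`.

In this step a carbon-oxygen bond forms, two carbon-oxygen bonds break and a carbon-oxygen single bond becomes a double bond; the steps of its class, steps that start from one molecule, taken from two public data sets and computed anew, all share this pattern of bonds between the same elements. For the class it counts which bonds change and which of them share an atom, nothing else in the molecule; no member has more than 10 non-hydrogen atoms.

What does the starting molecule carry at these atoms? The reactant `C[O:7][CH:5](C)[O:3][CH:4](C)C` is a single open-chain acetal. C5 is its acetal carbon, and it bears one hydrogen, a methyl group and the two oxygens O3 and O7. O7 carries a methyl group besides C5. O3 links C5 to C4, and C4 bears one hydrogen and two methyl groups, which makes it the central carbon of an isopropyl group.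

Which bonds change between these labelled atoms? C4-O3 breaks, and C5-O7 breaks. C4-O7 forms as a new bond. C5-O3 rises to a double bond.

What is new in the products? The one molecule has become two. In acetaldehyde, `C[CH:5]=[O:3]`, C5 and O3 now make up a carbonyl group. In the ether `C[O:7][CH:4](C)C`, O7 now joins its methyl group to the isopropyl carbon C4.

In this class one molecule passes through the saddle point; level, geometries and harmonic frequencies: B3LYP-D3(BJ)/def2-SVP, gas phase; both barriers count from the minimum at the reactant end of the path. The zero-point energy is the vibrational energy left at absolute zero; the saddle point's share less the starting point's is added to the electronic barrier. This step's barrier is 69.7 kcal/mol in electronic energy and 66.0 kcal/mol with zero-point energy: a correction of -3.7 kcal/mol. Four in five of 110 counted steps of the class show a correction from -3.4 kcal/mol to -1.6 kcal/mol, median -2.7 kcal/mol; this step's correction lies under that range. With 2.7 kcal/mol taken off, the electronic barrier met the barrier with zero-point energy within 1.1 kcal/mol in at least four of five counted steps; the same serves for a further step of the class. Applied here the rule yields 67.0 kcal/mol, the calculation 66.0 kcal/mol; that leaves 1.0 kcal/mol, which is inside the margin; the margin is the greater distance from the median to an end of the range, so a step past the end nearer the median may still fall inside it.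

How often such an estimate holds was counted on some computed cases of the class; for further cases it may hold less often.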